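`C[c:3]1[n:4][n:10][cH:11][n:5][n:6]1.[CH2:2]=[CH2:1]>>C[C@@:3]12[N:4]=[N:10][C@@H:11]([N:5]=[N:6]1)[CH2:1][CH2:2]2`

`C[c:3]1[n:4][n:10][cH:11][n:5][n:6]1.CC(C)(C)[CH:2]=[CH2:1]>>CC(C)(C)[C@H:2]1[C@:3]2(C)[N:4]=[N:10][C@@H:11]([N:5]=[N:6]2)[CH2:1]1`

Read from left to right, both reactions drawn here are of one class: each is a Diels-Alder reaction of an azine with an alkene or allene.

The two structures differ at one position: C2 of the alkene carries a hydrogen in the hydrogen member and a tert-butyl group in the tert-butyl member. The alkene of the hydrogen member is ethene; that of the tert-butyl member is a terminal alkene with a methylene end, C1. The azine is one molecule in both members, a tetrazine: a six-membered ring of four nitrogen atoms and two carbon atoms, bearing one methyl group. Around the ring run C3, N4, N10, C11, N5 and N6; C3 holds the methyl group and C11 a hydrogen. In each member two bonds form, C3-C2 and C11-C1. No bond is severed and no atom leaves. C2-C1 drops to a single bond, and so do C3-N4, C3-N6, N5-C11 and N10-C11, while N4-N10 and N6-N5 rise to double bonds. The tert-butyl group stands on a reacting atom: C2 takes up the new bond to C3, the ring carbon with the methyl group. Each product is a bicycle with bridgeheads C3 and C11, joined by three two-atom bridges: N4-N10, N6-N5 and C2-C1. The tert-butyl product keeps its group on the carbon bridge, next to bridgehead C3.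

Both members' barriers are counted from the separated molecules; every barrier below is an electronic energy in the gas phase; the energies at both levels rest on the geometries optimised at B3LYP-D3(BJ)/def2-SVP; two barriers that lie 1.0 kcal/mol or less apart count as too close to call. For the hydrogen member the barrier at B3LYP-D3(BJ)/def2-SVP is 8.6 kcal/mol, for the tert-butyl member it is 13.7 kcal/mol; the gap is 5.1 kcal/mol, and the lower barrier is the hydrogen member's. The hydrogen member comes to a barrier of 11.4 kcal/mol at B3LYP-D3(BJ)/def2-TZVP, the tert-butyl member to one of 17.9 kcal/mol; the gap is 6.5 kcal/mol, and the lower barrier is the hydrogen member's. The hydrogen member's barrier moves by +2.8 kcal/mol from B3LYP-D3(BJ)/def2-SVP to B3LYP-D3(BJ)/def2-TZVP, the tert-butyl member's by +4.2 kcal/mol; the tert-butyl member's barrier less the hydrogen member's makes a gap of +5.1 kcal/mol before the change and of +6.5 kcal/mol after, a move of 1.4 kcal/mol. With 319 pairs of 277 reactions of this class counted, the median size of a barrier's move is 4.3 kcal/mol, that of a gap's move 0.7 kcal/mol; 1.4 kcal/mol or less is the move of eight gaps in ten; of the 193 pairs with a called gap at B3LYP-D3(BJ)/def2-SVP the order is the same at B3LYP-D3(BJ)/def2-TZVP for 151, the other way round for none and too close to call for 42; this pair is among those counted. If a further pair of this class is in question, the gap at B3LYP-D3(BJ)/def2-SVP stands for the gap at B3LYP-D3(BJ)/def2-TZVP, give or take 1.4 kcal/mol in eight cases of ten; against a gap's 0.7 kcal/mol, a barrier's own median move is 4.3 kcal/mol: twice as much or more; these numbers leave aside how near either level comes to the truth. With 1.4 kcal/mol, the move of this pair's gap lies within the allowance of 1.4 kcal/mol; and the order stands: the lower barrier is the hydrogen member's at B3LYP-D3(BJ)/def2-SVP and at B3LYP-D3(BJ)/def2-TZVP.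

How often such an estimate holds was counted on some computed cases of the class; for further cases it may hold less often.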